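Exam question: follow `C[C:8](=O)[O:1][N-:4][C:5](=[O:3])[c:6]1cccc(C(F)(F)F)c1` along its reaction path, naming the bonds that change, the place of the transition state and the height of the barrier.

Answer. The negative charge is drawn on N4, and N4 has two neighbours. One is O1, which carries an acetyl group: O1 is bonded to C8, and C8 holds a methyl group and a carbonyl oxygen. The other is C5, a carbonyl carbon with O3 as its oxygen. C5 also holds C6, a carbon atom of an aryl ring. That ring has six members and bears a trifluoromethyl group in the meta position.

With labels on the reacting atoms, the step is `C[C:8](=O)[O:1][N-:4][C:5](=[O:3])[c:6]1cccc(C(F)(F)F)c1>>C[C:8](=O)[O-:1].FC(F)(F)c1ccc[c:6]([N:4]=[C:5]=[O:3])c1`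

Reading the two sides against each other, C6 is bonded to C5 on the left and to N4 on the right. So C6-N4 forms and C6-C5 breaks: the aryl ring moves from carbon to nitrogen. N4-O1 breaks too, and O1 leaves with the acetyl group and the formal negative charge. As drawn, that makes one bond formed and two broken. C5-N4 rises to a double bond, and C5 ends up with double bonds to both N4 and O3.

As drawn, from left to right, this step is a Lossen rearrangement of an O-acyl hydroxamate anion to an isocyanate and a carboxylate ion.

From here the account rests on the calculation. Throughout, the level is B3LYP-D3(BJ)/ma-def2-SVP (with p functions on hydrogen) in a conductor-like polarizable continuum model of water and the energies are given in electronic energy, unless something else is named; a barrier is counted from the minimum at the reactant end of the path; the geometries were optimised in that medium too. Bond orders are Wiberg bond orders in the IAO basis and charges are IAO charges.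

The atom to watch is N4, bonded to O1 and drawn as the new partner of C6. In the calculation, at 26% of the stretch of the path in which the bonds change the electronic energy at B3LYP-D3(BJ)/ma-def2-SVP (with p functions on hydrogen) in a conductor-like polarizable continuum model of water is 23.3 kcal/mol above the minimum at the reactant end of the path, with C6-N4 at 2.10 Å (bond order 0.15), C6-C5 at 1.57 Å (0.81), N4-O1 at 1.93 Å (0.54).

Where on this stretch does the transition state lie? The transition state lies at 41% of the stretch of the path in which the bonds change. How far have the three drawn bonds come there? The three forming and breaking bonds have made 47% of their change in bond order at the transition state, on average: by that measure (under 40% early, over 60% late) it is central; where it lies on the way, in per cent of the stretch, is another measure.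

How high does that transition state stand above the reactant? The calculation gives a barrier of 28.4 kcal/mol in electronic energy above the minimum at the reactant end of the path at B3LYP-D3(BJ)/ma-def2-SVP (with p functions on hydrogen) in a conductor-like polarizable continuum model of water. Beside it stands a barrier of 32.1 kcal/mol in electronic energy above the minimum at the reactant end of the path at ωB97M-V/def2-TZVP//B3LYP-D3(BJ)/ma-def2-SVP (with p functions on hydrogen) in a conductor-like polarizable continuum model of water.

And the three bonds: do they change together or one after the other? Along the path C6-N4 lags behind N4-O1, and along the path N4-O1 changes before C6-C5. Along the path the bonds change in one stage.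

Now look at C6, which holds C5 in the reactant and N4 on the right of the arrow. On the computed path, at 100% of the stretch of the path in which the bonds change the electronic energy at B3LYP-D3(BJ)/ma-def2-SVP (with p functions on hydrogen) in a conductor-like polarizable continuum model of water is 13.7 kcal/mol below the minimum at the reactant end of the path, with C6-N4 at 1.43 Å (bond order 0.96), C6-C5 at 2.13 Å (0.05), N4-O1 at 2.67 Å (0.01).

At 100% of that stretch the path is not yet at its end: the energy there lies 21.3 kcal/mol above the minimum at the product end of the path. The step has a reaction energy of -35.0 kcal/mol in electronic energy between the minima at the two ends of the path at B3LYP-D3(BJ)/ma-def2-SVP (with p functions on hydrogen) in a conductor-like polarizable continuum model of water.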